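A: Read `C=[C:9]1O[CH:7]=[CH:8][N:1]1N>>C=[C:9]1O[CH:7]1/[CH:8]=[N:1]/N` from the left. The ring has five atoms: C9, an oxygen, C7, C8 and N1. C9 carries a methylene group outside the ring, N1 carries an amino group, the oxygen links C9 to C7, and C7 and C8 share the ring's double bond.

B: And on the right?

A: The oxygen, C9 and C7 make a ring of three atoms. The methylene group stays on C9 and the amino group stays on N1. C9-C7 forms, N1-C9 breaks, N1-C8 rises to a double bond and C7-C8 drops to a single bond.

B: Where does the geometry come from?

A: The saddle point and the minima on both sides were optimised at B3LYP-D3(BJ)/def2-SVP. At that saddle point the reacting atoms C9, C7, C8 and N1 form a ring of four atoms. Every other level is a single point on those structures.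

B: Then the open questions. How high is the barrier at the geometry's own level? What does each other level give for the barrier and the reaction energy? How large is each shift?

A: Start with the convention: energies are given in electronic energy at B3LYP-D3(BJ)/def2-SVP in the gas phase, unless something else is named, and a barrier is counted from the minimum at the reactant end of the path. The calculation finds a barrier in electronic energy above the minimum at the reactant end of the path at B3LYP-D3(BJ)/def2-SVP in the gas phase that comes to 77.5 kcal/mol. The step carries a 26.7 kcal/mol reaction energy in electronic energy between the minima at the two ends of the path at B3LYP-D3(BJ)/def2-SVP in the gas phase.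

B: What does B3LYP/def2-SVP give?

A: That single point has a barrier in electronic energy above the minimum at the reactant end of the path at B3LYP/def2-SVP//B3LYP-D3(BJ)/def2-SVP in the gas phase that comes to 76.7 kcal/mol. For the two ends of the step it has a 25.2 kcal/mol reaction energy in electronic energy between the minima at the two ends of the path at B3LYP/def2-SVP//B3LYP-D3(BJ)/def2-SVP in the gas phase. Set against B3LYP-D3(BJ)/def2-SVP, B3LYP/def2-SVP//B3LYP-D3(BJ)/def2-SVP moves the barrier, counted from the minimum at the reactant end of the path, by 0.8 kcal/mol, which counts as about the same, both in electronic energy in the gas phase.

B: And M06-2X/def2-TZVP?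

A: This single point comes out with a barrier in electronic energy above the minimum at the reactant end of the path at M06-2X/def2-TZVP//B3LYP-D3(BJ)/def2-SVP in the gas phase that comes to 79.2 kcal/mol. The step stands at a 25.8 kcal/mol reaction energy in electronic energy between the minima at the two ends of the path at M06-2X/def2-TZVP//B3LYP-D3(BJ)/def2-SVP in the gas phase. Set against B3LYP-D3(BJ)/def2-SVP, M06-2X/def2-TZVP//B3LYP-D3(BJ)/def2-SVP raises the barrier, counted from the minimum at the reactant end of the path, by 1.7 kcal/mol, both in electronic energy in the gas phase.

B: And ωB97M-V/def2-TZVP?

A: Here the computed value is a barrier in electronic energy above the minimum at the reactant end of the path at ωB97M-V/def2-TZVP//B3LYP-D3(BJ)/def2-SVP in the gas phase that comes to 78.5 kcal/mol. The two ends of the step are separated by a 25.6 kcal/mol reaction energy in electronic energy between the minima at the two ends of the path at ωB97M-V/def2-TZVP//B3LYP-D3(BJ)/def2-SVP in the gas phase.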